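`c1c2c([C:5]([C:1](=[O:7])[NH:2][c:6]3c(Br)ccnc3Br)=[O:4])cc(n2ccc1)Cc1ccc(F)cc1`

A para-fluorophenyl ring is joined through a methylene bridge to an indolizine core, a fused pair of rings sharing a bridgehead nitrogen. The pyrrole-type ring of that core carries both the methylene and the ketone carbon C5, which bears O4 and bonds directly to the amide carbon C1. C1 bears O7 and N2, and N2 carries H2 and C6 of a separate pyridine ring, where a bromine sits on each side of C6.

`c1c2c([C:5]([C:1](=[O:7])[NH:2][c:6]3c(Br)ccnc3Br)=[O:4])cc(n2ccc1)Cc1ccc(F)cc1`

The moving part is C1-N2, the bond from the amide carbon to its nitrogen. What happens here is a turn about the bond from carbon to nitrogen of an N-aryl amide. C6 and H2 trade places: C6 is on the side of O7 in the form it leaves, H2 in the form it reaches. OrbMol v2 (a neural network potential) provided the geometries and energies.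

The forecast was made blind: the forecaster saw the drawing, the kind of step and a note on the starting form, and no number. It read the start as the ordinary secondary amide of an alpha-ketoamide, with H2 turned toward the ketone side in a weak contact with O4. It reasoned that the bromines at both ortho positions held the pyridine ring almost perpendicular to the amide plane, leaving most of the nitrogen lone pair free for the C1-O7 carbonyl even as the electron-poor ring pulled on N2 inductively. The neighbouring ketone made C1 hungrier for electrons while the poor ring weakened donation, and these effects seemed roughly to cancel, which put the barrier a little under that of a simple secondary amide in the gas phase before small additions for the lost contact and for crowding between the bromines and the ketone. The end form, with the ring beside C5 and its large fused heteroaromatic group and with H2 facing O7, gave up the contact and the customary preference for the starting arrangement, although the perpendicular ring softened the clash, and the forecaster placed it somewhat uphill. At the transition state it pictured a pyramidal N2 with its lone pair out of conjugation and a stretched C1-N2.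

The zero is the starting form, with gas-phase electronic energy, where nothing else is named. The step demands a climb of 18.4 kcal/mol in electronic energy to the saddle point and a free energy barrier of 18.2 kcal/mol at 298 K and one atmosphere (low modes after Grimme). The path was traced from one initial conformer. The guess of 17.0 kcal/mol for the barrier in electronic energy lay 1.4 kcal/mol too low. The second minimum sits 3.1 kcal/mol above the first in electronic energy. The free energy of the step at 298 K comes to 2.7 kcal/mol. For end minus start in electronic energy the guess was 5.0 kcal/mol, 1.9 kcal/mol too high. That leaves 15.3 kcal/mol in electronic energy for the reverse step.

Attention now turns to the atoms around N2. In the form it leaves C1-N2 is 1.36 Å, at the saddle point 1.44 Å, in the form it reaches 1.37 Å. The forecast of 1.43 Å for the axis at the transition state came out 0.01 Å too short. The angle sum at N2 goes from 358° in the form it leaves to about 345° at the transition state and to 360° in the form it reaches. C1-O7 moves from 1.21 Å in the form it leaves to 1.19 Å in the transition state and to 1.21 Å in the form it reaches. C1-C5 stays at 1.54 Å throughout.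

The torsions around C1-N2 come next. At the saddle point the dihedral angle O7-C1-N2-H2 comes to 117°; it is about 170° in the form it leaves and about 10° in the form it reaches. The torsion angle O7-C1-N2-C6 reads -109° at the saddle, against about 5° in the form it leaves and about -175° in the form it reaches. At the saddle point C6 and H2 straddle the carbonyl plane and lean away from O7. Just one of the two ways over the top was calculated.

Beyond the amide, the ketone and the dibromopyridine ring take up their own motions. The distance H2···O4 is 2.1 Å in the form it leaves, 2.4 Å at the saddle point and 3.7 Å in the form it reaches. A turn about N2-C6 comes with the motion. The tilt about C1-C5, counted from flat, goes from about 15° in the form it leaves to about 30° in the transition state and to about 40° in the form it reaches. OrbMol v2 approximates ωB97M-V in def2-TZVPD.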